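Here is the step I am looking at, `CN(C)C(=O)[C:6]1=[CH:9][C@@H:1](C)[C:7](=[O:4])[CH2:3]1>>CN(C)C(=O)[C:6](/[CH:9]=[CH:1]\C)=[CH2:3].[C-:7]#[O+:4]`: which bonds change in it, and how high is the barrier?

Start with the bonds that have to be made and broken. Two bonds break, C1-C7 and C3-C7, and both sit on the same carbon, C7. No bond forms between atoms that were apart in the reactant; the remaining changes are changes of order between atoms already joined. C1-C9 rises to a double bond, C6-C3 rises to a double bond, and C9-C6 drops to a single bond. C7-O4 is a double bond in the ketone and a triple bond in carbon monoxide.

Now walk round the ring as drawn, and you will see how these changes belong to each other. It has five atoms: C6, C9, C1, C7 and C3. C7 is the ketone carbon and carries O4. Its two ring neighbours are C1, which bears a methyl group and one hydrogen, and C3, a methylene. C6 bears the dimethylamide group and is double-bonded to C9. So C1 and C3 are the two atoms that part from C7, and each of them ends up with a double bond to its other ring neighbour.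

What remains is an open chain of four carbons, C3, C6, C9 and C1, drawn as the diene `[CH2:3]=[C:6](/[CH:9]=[CH:1]\C)C(=O)N(C)C`. C3 is its methylene end, C6 still bears the dimethylamide group, and C1 is no longer a stereocentre. The double bond C1-C9 is drawn cis, with C6 and the methyl group on the same side. One molecule goes in, and two come out.

This step has one saddle point between the ketone and the two products, and its height is the next question.

No structure was relaxed in a solvent: each number there rests on single points at the gas-phase geometries and is set against the gas phase; energies are electronic, at B3LYP-D3(BJ)/def2-SVP, the barrier counted from the minimum at the reactant end of the path; 0.5 kcal/mol or less counts as about the same. In the calculation, the loss of carbon monoxide from `C[C@@H:1]1[CH:9]=[C:6](C(=O)N(C)C)[CH2:3][C:7]1=[O:4]` has a barrier of 55.1 kcal/mol in the gas phase. With the conductor-like model, acetonitrile raises the barrier by 2.2 kcal/mol; toluene raises it by 1.2 kcal/mol. With SMD, acetonitrile raises the barrier by 3.6 kcal/mol; toluene raises it by 2.7 kcal/mol. Between the conductor-like model and SMD the barrier differs most for toluene: by 1.5 kcal/mol, SMD's being the higher. By charge is meant the IAO charge. The labelled atoms are C1, C3, C6, C7 and C9 of the ring as drawn and the ketone oxygen O4; at them C1-C7 and C3-C7 break, C1-C9 and C6-C3 rise to double bonds, C9-C6 drops to a single bond, and C7-O4 is a triple bond in carbon monoxide. The labelled atoms bear 0.41 e less charge, whatever its sign, at the transition state than at the reactant end of the path. Take 100 steps computed alike whose labelled atoms bear over 0.10 e less charge, signs aside, at the transition state: acetonitrile in the conductor-like model lowers the barrier in 31 of them, leaves it about the same in 37 and raises it in 32; this step is among the 32 with the higher barrier; in SMD acetonitrile raises this step's barrier.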